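Two bonds have to be made in `Clc1cccc([C:2]#[N+:8][O-:4])c1.COC[C:6]#[CH:1]>>COC[c:6]1[c:2](-c2cccc(Cl)c2)[n:8][o:4][cH:1]1`: C2-C6, between the carbon of the nitrile oxide and the substituted carbon of the alkyne, and O4-C1, between the oxygen of the nitrile oxide and the terminal carbon of the alkyne. No link between atoms has to be cut outright: every link present in the two reactants remains in the product, though several are drawn differently there.

The structures deserve a careful reading. In `Clc1cccc([C:2]#[N+:8][O-:4])c1`, C2 carries the aryl ring, which holds its chlorine meta to C2, and C2 is joined by a triple bond to N8. N8 bears the formal positive charge and O4 the formal negative charge. In `COC[C:6]#[CH:1]`, C6 and C1 are joined by a triple bond; C6 carries the methoxymethyl group and C1 carries the terminal hydrogen. In `COC[c:6]1[c:2](-c2cccc(Cl)c2)[n:8][o:4][cH:1]1`, the same atoms make up one ring of five: C2 is bonded to N8 and to C6, C6 to C1, C1 to O4, and O4 to N8. The formal charges on N8 and O4 are gone. C2-N8 and C6-C1, drawn triple on the left, lie in the ring on the right, and N8-O4 now joins two uncharged ring atoms.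

As drawn, from left to right, this step is a 1,3-dipolar cycloaddition of a nitrile oxide to an alkyne.

For the energies that enter from now on, here the level is B3LYP-D3(BJ)/def2-SVP in the gas phase, energies are told in electronic energy and a barrier is measured from the complex of the two partners, save where something else is named. Likewise, the bond orders are of Wiberg's kind, in the IAO basis.

The two distances to look at are C2-C6 and O4-C1. In the calculation, at 3% of the stretch of the path in which the bonds change, the electronic energy at B3LYP-D3(BJ)/def2-SVP in the gas phase is 13.8 kcal/mol above the complex of the two partners, with C2-C6 at 2.55 Å (bond order 0.07), O4-C1 at 2.47 Å (0.07).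

Where does the transition state lie on this path? On the computed path, the transition state lies at 27% of the stretch of the path in which the bonds change.

How high does it stand? The climb comes out as a 19.0 kcal/mol barrier at B3LYP-D3(BJ)/def2-SVP in the gas phase, in electronic energy, above the complex of the two partners, and right beside it stands a 20.7 kcal/mol barrier at ωB97M-V/def2-TZVP//B3LYP-D3(BJ)/def2-SVP in the gas phase, in electronic energy, above the complex of the two partners.

Is this transition state early or late? Early or late is judged here by the bond orders: on average the two forming bonds have come 20% of their way at the transition state (early under 40%, late over 60%), which makes it early; the place on the way, in per cent of the stretch, is a second measure.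

The path has a single stage.

How do C2-C6 and O4-C1 stand toward the close of the stretch? The calculation finds that at 97% of the stretch of the path in which the bonds change, the electronic energy at B3LYP-D3(BJ)/def2-SVP in the gas phase is 58.9 kcal/mol below the complex of the two partners, with C2-C6 at 1.51 Å (bond order 1.14), O4-C1 at 1.46 Å (1.06).

From the point at 97% of that stretch the energy has 15.4 kcal/mol yet to fall to the minimum at the product end of the path. For the step as drawn, the computed figure is a reaction energy of -74.3 kcal/mol at B3LYP-D3(BJ)/def2-SVP in the gas phase, in electronic energy, between the minima at the two ends of the path.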